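How close do the structures alone bring us to what happens in `COC(=O)C[N+:1](=[CH2:4])[O-:6].CCC[CH:5]=[CH2:9]>>CCC[C@@H:5]1[CH2:4][N:1](CC(=O)OC)[O:6][CH2:9]1`?

On seeing the structures, the forecaster thought that neither molecule would carry strong activation at its reacting carbons. Before following that thought further, let us name the step and read the drawing atom by atom.

The step drawn here, read from left to right, is a 1,3-dipolar cycloaddition of a nitrone to an alkene.

Here partner A is `[CH2:4]=[N+:1]([O-:6])CC(=O)OC`, which bears N1, C4 and O6, and partner B is `[CH2:9]=[CH:5]CCC`, which bears C5 and C9. C4 is the methylene end of the nitrone, double-bonded to N1 in the drawing, and O6 is its other end. N1 also carries the methylene that leads to the ester group. The propyl chain stands on C5, and C9 is the terminal methylene of the alkene. Two new bonds form, C4-C5 and O6-C9, and they close a ring of five atoms: N1, C4, C5, C9 and O6. In the drawing, C4-N1 drops to a single bond, and C5-C9 drops to a single bond.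

Back to the forecaster, then. The forecaster reasoned that the oxygen end of the nitrone was the more nucleophilic one, and that it would attack the less substituted alkene carbon. The forecaster argued that O6-C9 should form somewhat ahead of C4-C5, since C5 carries the propyl group. The forecaster expected C4-C5 to be somewhat longer than O6-C9 at the transition state. The forecaster pictured both bonds still long and the ring only partly formed, and it concluded that the transition state would be early. The forecaster assumed that an unactivated alkene and a small nitrone would meet a modest electronic barrier. The loss of translational and rotational entropy on joining two molecules should then raise that barrier in free energy.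

Keep those lines of thought in mind while we open the calculation. We will take the questions in the order a chemist meets them: the geometry, then how far the bonds have come, then the energy.

The optimised transition state is a saddle point with a single imaginary frequency of 392i cm-1. Start with the carbon-carbon contact, where the structure has a C4-C5 distance of 2.14 Å at the transition state. The forecast of 2.32 Å for C4-C5 came out 0.18 Å too long. On the carbon-oxygen side, the same structure has an O6-C9 distance of 2.17 Å. The forecast of 2.20 Å for O6-C9 came out 0.03 Å too long, which counts as a hit. The path runs on to the ring, with a C4-C5 distance of 1.55 Å at the product end of the path and an O6-C9 distance of 1.43 Å. Look next at the motion across the saddle point: of the stretching of the two forming bonds in the imaginary mode, C4-C5 makes up 62%.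

How far have the bonds come? A word on the terms is needed here: charges are IAO charges and bond orders are Wiberg bond orders in the IAO basis, at B3LYP-D3(BJ)/def2-SVP. The new contacts carry a bond order of 0.40 for C4-C5 at the transition state and a bond order of 0.34 for O6-C9. The old bonds of the two partners stand at a bond order of 1.35 for C4-N1, a bond order of 1.53 for C5-C9 and a bond order of 1.21 for N1-O6. C4-C5 stands at 41% of its change in bond order, and O6-C9 stands at 35% of its change in bond order. The blind forecast that O6-C9 would form somewhat ahead does not hold: by this measure, C4-C5 is slightly ahead. The two forming bonds have made 38% of their change in bond order on average, with a synchronicity of 0.92 at the transition state. The blind forecast that the transition state would be early holds: this is an early transition state. Along the path the bonds change in one stage.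

That leaves the energy. What follows is free energy (harmonic, 1 atm) at ωB97M-V/def2-TZVP on geometries from B3LYP-D3(BJ)/def2-SVP in the gas phase, with each barrier counted from the separated molecules, wherever nothing else is named. Bending each molecule into its transition-state shape comes at a price: the electronic distortion energy of partner A at B3LYP-D3(BJ)/def2-SVP in the gas phase, 15.4 kcal/mol, is larger than that of partner B, 8.2 kcal/mol. Contact between the bent molecules then brings an electronic interaction energy of -15.7 kcal/mol between the two distorted partners at the transition state at B3LYP-D3(BJ)/def2-SVP in the gas phase. The 15.4 kcal/mol of electronic energy to distort partner A, the 8.2 kcal/mol of electronic energy to distort partner B and the electronic interaction energy of -15.7 kcal/mol between them add up to the barrier of 7.9 kcal/mol in electronic energy above the separated molecules at B3LYP-D3(BJ)/def2-SVP in the gas phase. The frontier orbitals offer a gap of 6.5 eV from the HOMO of partner A to the LUMO of partner B at B3LYP-D3(BJ)/def2-SVP and a gap of 6.3 eV from the HOMO of partner B to the LUMO of partner A at B3LYP-D3(BJ)/def2-SVP. The whole step comes out with a -18.5 kcal/mol reaction energy in free energy (harmonic, 1 atm) between the separate, relaxed molecules of the two sides at ωB97M-V/def2-TZVP//B3LYP-D3(BJ)/def2-SVP in the gas phase. For the climb itself, the calculation has a 27.3 kcal/mol barrier in free energy (harmonic, 1 atm) above the separated molecules at ωB97M-V/def2-TZVP//B3LYP-D3(BJ)/def2-SVP in the gas phase. The blind forecast of 25.0 kcal/mol for the barrier in free energy (harmonic, 1 atm) above the separated molecules at ωB97M-V/def2-TZVP//B3LYP-D3(BJ)/def2-SVP in the gas phase came out 2.3 kcal/mol too low.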